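`COC(=O)OC(C)(C)[C:2]#[CH:1].C[S:7][OH:9]`

Two bonds have to form and one has to break: C2-H9 and C1-S7 form, and O9-H9 breaks, in the step `COC(=O)OC(C)(C)[C:2]#[CH:1].C[S:7][OH:9]>>COC(=O)OC(C)(C)/[CH:2]=[CH:1]/[S@:7](C)=[O:9]`. Read the drawing with care. H9 starts out on O9 and ends on C2, the alkyne carbon joined to the carbon with the two methyl groups. S7 ends on C1, the terminal carbon, and O9 stays attached to S7. The step drawn here, read from left to right, is a syn addition of a sulfenic acid to an alkyne over five centres, giving the vinyl sulfoxide.

What has to be known before anyone quotes a barrier for this step? Which kind of energy is meant, and from which zero is it counted? How far does the figure move when the kind of energy changes? Each number below belongs to one and the same saddle point; what differs is the name that it carries.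

The convention has to stand in the open before any figure does. The level is ωB97M-V/def2-TZVP//B3LYP-D3(BJ)/def2-SVP in the gas phase and the energies are given in electronic energy, unless something else is named; a barrier is counted from the separated molecules. The calculation finds a barrier of 10.2 kcal/mol in electronic energy above the separated molecules at ωB97M-V/def2-TZVP//B3LYP-D3(BJ)/def2-SVP in the gas phase.

A sceptic asks next what the vibrations do to that number. With zero-point energy in the count, the step has a barrier of 9.3 kcal/mol in electronic energy with zero-point energy above the separated molecules at ωB97M-V/def2-TZVP//B3LYP-D3(BJ)/def2-SVP in the gas phase. The same question can be put to the geometry level alone. At B3LYP-D3(BJ)/def2-SVP in the gas phase, electronic energy with zero-point energy in place of electronic energy moves the barrier, counted from the separated molecules, by 0.9 kcal/mol, which counts as about the same.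

Then comes the enthalpy. The enthalpy of activation is the difference in enthalpy between the saddle point and the separated molecules. For this step it amounts to a barrier of 8.5 kcal/mol in enthalpy above the separated molecules at ωB97M-V/def2-TZVP//B3LYP-D3(BJ)/def2-SVP in the gas phase. At B3LYP-D3(BJ)/def2-SVP in the gas phase, enthalpy in place of electronic energy lowers the barrier, counted from the separated molecules, by 1.7 kcal/mol.

Free energy raises two further questions: how are the low modes treated, and which standard state is meant? The harmonic treatment comes to a barrier of 22.0 kcal/mol in free energy (harmonic, 1 atm) above the separated molecules at ωB97M-V/def2-TZVP//B3LYP-D3(BJ)/def2-SVP in the gas phase. At B3LYP-D3(BJ)/def2-SVP in the gas phase, free energy (harmonic, 1 atm) in place of electronic energy raises the barrier, counted from the separated molecules, by 11.8 kcal/mol. Treating the low modes after Grimme leads to a barrier of 22.7 kcal/mol in free energy (low modes after Grimme, 1 atm) above the separated molecules at ωB97M-V/def2-TZVP//B3LYP-D3(BJ)/def2-SVP in the gas phase.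

The standard state is the last thing to settle. Taken at the other standard state, the harmonic treatment stands at a barrier of 20.1 kcal/mol in free energy (harmonic, 1 M) above the separated molecules at ωB97M-V/def2-TZVP//B3LYP-D3(BJ)/def2-SVP in the gas phase, and the Grimme treatment at a barrier of 20.8 kcal/mol in free energy (low modes after Grimme, 1 M) above the separated molecules at ωB97M-V/def2-TZVP//B3LYP-D3(BJ)/def2-SVP in the gas phase.

Where does the step lead once the saddle point is passed? The step has a -16.4 kcal/mol reaction energy in electronic energy between the minima at the two ends of the path at B3LYP-D3(BJ)/def2-SVP in the gas phase. The path shows a -25.2 kcal/mol reaction energy in electronic energy between the minima at the two ends of the path at ωB97M-V/def2-TZVP//B3LYP-D3(BJ)/def2-SVP in the gas phase.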